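The reaction as drawn is `O=[C:5]=[C:7](Cl)Cl.N#CC[C:9]#[C:4]C(F)(F)F>>N#CC[C:9]1=[C:4](C(F)(F)F)[C:5](=O)[C:7]1(Cl)Cl`. Two chlorine atoms sit on C7, and C5 carries the oxygen atom. Across the triple bond, C4 bears the trifluoromethyl group and C9 bears a methylene group that in turn holds the cyano group. The step drawn here, read from left to right, is a [2+2] cycloaddition of a ketene with an alkyne to a cyclobutenone. Partner A is `O=[C:5]=[C:7](Cl)Cl`, which bears C5 and C7, and partner B is `N#CC[C:9]#[C:4]C(F)(F)F`, which bears C4 and C9.

Reading the two sides against each other, C7 becomes bonded to C9 and C5 becomes bonded to C4, so C7-C9 and C5-C4 are the new bonds. C7-C5, a double bond as drawn, drops to a single bond. C4-C9, a triple bond in partner B, is a double bond in the product. The product is a four-membered ring. Several questions stay open. Do the new bonds grow in step, or does one of them run ahead of the other? Which partner gives electrons to the other on the way? What does each partner pay to be bent into shape? How high is the climb, and where does the step end?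

The charges are IAO charges and the bond orders are of Wiberg's kind, in the IAO basis, at B3LYP-D3(BJ)/def2-SVP. The saddle point shows lengths of 2.95 Å for C7-C9 and 1.85 Å for C5-C4 at the transition state. At the end of the path stand C7-C9 measuring 1.52 Å at the product end of the path and C5-C4 measuring 1.50 Å. Which bond has come further at the saddle point? At the transition state, C5-C4 is further along than C7-C9. In bond order, C5-C4 stands at 44% of its change in bond order at the transition state, while C7-C9 stands at 10% of its change in bond order. The drawn multiple bonds show C7-C5 with a bond order of 1.46 and C4-C9 with a bond order of 2.36. Where does this point lie between the two ends of the path? The transition state is early, and on average the two forming bonds stand at 27% of their change in bond order at the transition state. The calculation also finds a synchronicity of 0.38 at the transition state. Which way does charge flow at this point? Partner B has given up 0.18 e of charge at the transition state, and partner A has taken up 0.18 e of charge at the transition state.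

Bending each partner into its shape at the saddle point takes energy, and from here on energies are needed. Here the level is ωB97M-V/def2-TZVP//B3LYP-D3(BJ)/def2-SVP in the gas phase, energies are told in electronic energy and a barrier is measured from the complex of the two partners, save where something else is named. For the bending itself, the electronic distortion energy of partner A at B3LYP-D3(BJ)/def2-SVP in the gas phase, 20.5 kcal/mol, is larger than that of partner B, 6.7 kcal/mol. Against this cost stands an electronic interaction energy of -13.7 kcal/mol between the two distorted partners at the transition state at B3LYP-D3(BJ)/def2-SVP in the gas phase. How high is the barrier? The calculation gives a 26.6 kcal/mol barrier at ωB97M-V/def2-TZVP//B3LYP-D3(BJ)/def2-SVP in the gas phase, in electronic energy, above the complex of the two partners. Where does the step end? The computed path closes with a reaction energy of -52.1 kcal/mol at ωB97M-V/def2-TZVP//B3LYP-D3(BJ)/def2-SVP in the gas phase, in electronic energy, between the minima at the two ends of the path.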